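Look at `C[C:7](=O)[N:5](C)/[C:9](C)=[N:3]/C1CCC1>>C[C:7](=O)[N:3](C1CCC1)/[C:9](C)=[N:5]/C`: the bond C7-N3 has to be made and the bond C7-N5 has to be broken. The step drawn here, read from left to right, is a 1,3-shift of an acyl group between the two nitrogens of an amidine. Nothing enters and nothing leaves, so you can read both sides with the same atoms in hand.

Where do you begin in the reactant? Begin at C7, the carbonyl carbon of an acetyl group: it carries a methyl group and the carbonyl oxygen, and its third link runs to N5. What does N5 carry? It has a methyl group, the single bond to C7 and a single bond to C9, which makes three single bonds and no hydrogen. Now take C9, the carbon of the amidine: it bears a methyl group of its own, the single bond to N5 and a double bond to N3. And N3? It bears a cyclobutyl group, a ring of four carbon atoms attached through one of them, and in the reactant it has no bond to C7.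

How far apart are the two nitrogens? N3 stands two bonds away from N5, across C9, and that is the distance the acetyl group has to cross. What else has to change? N5-C9 rises to a double bond, and C9-N3 drops to a single bond. The cyclobutyl ring and the methyl group on C9 appear unchanged on both sides.

The new bond in the product is C7-N3: N3 now bears the acetyl group beside its cyclobutyl group, and N5 bears its methyl group and the new double bond to C9.

Geometries from B3LYP-D3(BJ)/def2-SVP; on them electronic energies in the gas phase, barriers from the reactant at its lowest located minimum. The barrier of this step: 30.2 kcal/mol at B3LYP-D3(BJ)/def2-SVP; 30.3 kcal/mol at B3LYP-D3(BJ)/def2-TZVP; the move, +0.1 kcal/mol. In its class, 49 steps computed alike, the same change comes to +0.2 kcal/mol in the median and to between -0.4 kcal/mol and +1.0 kcal/mol in eight of ten: this step lies inside that span. The class's median move, +0.2 kcal/mol, is small: what counts on a next step of this class computed alike is the allowance: the barrier at B3LYP-D3(BJ)/def2-SVP with the median added came within 0.8 kcal/mol of the barrier at B3LYP-D3(BJ)/def2-TZVP in eight of ten or more of these steps. For this step too the sum came within the allowance: 30.4 kcal/mol, 0.1 kcal/mol from its barrier at B3LYP-D3(BJ)/def2-TZVP; without the median added the miss is 0.1 kcal/mol; this step is itself among the 49 steps counted.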